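Notes to self on the closure of `C=NC(O)=C(N)N` to `NC1(N)CN=C1O`. The forecaster could see the two drawn structures, the list of bonds that change, the method and the medium. It could see no energy, no distance and no bond order from the calculation.

What the drawings say, labelled: `N[C:8](N)=[C:5](O)[N:1]=[CH2:3]>>N[C:8]1(N)[CH2:3][N:1]=[C:5]1O`. The chain runs C8, C5, N1, C3. Two amino groups stand on C8, a hydroxyl group on C5, and C3 is the methylene end of the imine. C8-C3 forms, so a ring of four atoms closes. C5-C8 drops to a single bond, C5-N1 rises to a double bond, and C3-N1 drops to a single bond. No atom is passed from one place to another and no bond breaks outright.

Now the forecast. The forecaster reasoned that the two ends of the chain would join while the pi bonds shift around the ring. It thought that the amino groups would leave C8 as the poorer end of its double bond, and it thought that C3 would likewise be the poorer end of the imine. The forecaster concluded that two ends of that kind should find no charge-separated shortcut to each other. It expected the closure to cost energy overall, since the small ring should be costly and conjugation should be given up. From an energy-costing closure the forecaster inferred that the saddle point should look like the ring, with the pi shift largely done. It expected the new bond there to be inside contact distance but still longer than a formed single bond. It also expected the climb to be a high one.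

Next, the calculation, geometry to begin with. On the course of the closure, the path runs in one stage. The calculation gives C8-C3 at 2.20 Å at the transition state, against C8-C3 at 1.57 Å at the product end of the path. A word on definitions: bond orders are Wiberg bond orders in the IAO basis and charges are IAO charges, at B3LYP-D3(BJ)/def2-SVP. At the saddle point the calculation gives a C8-C3 bond order of 0.48 at the transition state and a C5-C8 bond order of 1.13. The two bonds to nitrogen show a C5-N1 bond order of 1.56 and a C3-N1 bond order of 1.27. As a measure of progress, C8-C3 stands at 44% of its change in bond order. For the charges on the two ends, the calculation gives 0.18 e on C8 at the reactant end of the path and -0.18 e on C3. For the same two atoms it also gives 0.14 e on C8 at the transition state and -0.18 e on C3.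

Then the energies, and the convention for them: energies are given in electronic energy at ωB97M-V/def2-TZVP//B3LYP-D3(BJ)/def2-SVP in the gas phase, unless something else is named, and a barrier is counted from the minimum at the reactant end of the path. The calculation gives a barrier of 34.4 kcal/mol in electronic energy above the minimum at the reactant end of the path at ωB97M-V/def2-TZVP//B3LYP-D3(BJ)/def2-SVP in the gas phase. For the whole step it gives a reaction energy of -4.6 kcal/mol in electronic energy between the minima at the two ends of the path at ωB97M-V/def2-TZVP//B3LYP-D3(BJ)/def2-SVP in the gas phase. At this level and between these minima, the forecast that the closure would cost energy overall does not hold.

Verdicts, item by item. On the distance: the blind forecast of 2.15 Å for C8-C3 at the transition state came out 0.05 Å too short, which counts as a hit. On the place of the saddle point along the path: the blind forecast that the transition state would be late does not hold: the saddle point is central. On the height of the climb: the blind forecast of 42.0 kcal/mol for the barrier in electronic energy above the minimum at the reactant end of the path at ωB97M-V/def2-TZVP//B3LYP-D3(BJ)/def2-SVP in the gas phase came out 7.6 kcal/mol too high.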